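Which way round does this nitrone add to an alkyne with a methyl group at one end and a cyclobutyl group at the other, and how high is each barrier?

Let us begin with what the drawings show, before any energy. The dipole is `C=C/[CH:6]=[N+:3](/C)[O-:9]`. Its carbon end, C6, bears a hydrogen and a vinyl group. Next to it stands N3, which carries a methyl group and the positive formal charge. At the far end sits O9, which carries the negative formal charge and no substituent. The alkyne is `C[C:4]#[C:2]C1CCC1`. Its two triple-bonded carbons are C4, bearing the methyl group, and C2, bearing the cyclobutyl ring.

Both ends of the dipole must bond to the alkyne, and there are two ways of pairing them. Path 1 is `C=C/[CH:6]=[N+:3](/C)[O-:9].C[C:4]#[C:2]C1CCC1>>C=C[C@H:6]1[N:3](C)[O:9][C:2](C2CCC2)=[C:4]1C`: C6-C4 and O9-C2 form. Path 2 is `C=C/[CH:6]=[N+:3](/C)[O-:9].C[C:4]#[C:2]C1CCC1>>C=C[C@@H:6]1[N:3](C)[O:9][C:4](C)=[C:2]1C1CCC1`: C6-C2 and O9-C4 form. On either path C6-N3 drops to a single bond, and the triple bond of the alkyne ends as a double bond. The products are the five-membered rings `C=C[C@@H:6]1[C:4](C)=[C:2](C2CCC2)[O:9][N:3]1C` and `C=C[C@H:6]1[C:2](C2CCC2)=[C:4](C)[O:9][N:3]1C`. In the first, the methyl group sits on the ring carbon next to C6 and the cyclobutyl group on the ring carbon next to O9. In the second, these two groups have changed places.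

What could one guess from this alone? The forecaster reasoned that C6 would be the tight end of the dipole, with the vinyl group and the N-methyl group at its flanks. It thought that O9 would be the open end. The forecaster judged that the cyclobutyl group would be clearly larger than the methyl group, and that the electronic bias between the alkyne ends would be small. It reasoned that a large group beside C6 would raise the barrier. The forecaster expected that path 1 would have the lower barrier.

The level is ωB97M-V/def2-TZVP//B3LYP-D3(BJ)/def2-SVP in the gas phase, the energies are given in electronic energy and a barrier is counted from the separated molecules, unless something else is named. The blind forecast that path 1 would have the lower barrier does not hold: the barrier in electronic energy above the separated molecules at ωB97M-V/def2-TZVP//B3LYP-D3(BJ)/def2-SVP in the gas phase on path 1, 15.3 kcal/mol, and that on path 2, 14.8 kcal/mol, are about the same. Stated as a gap, the barrier in electronic energy above the separated molecules at ωB97M-V/def2-TZVP//B3LYP-D3(BJ)/def2-SVP in the gas phase of path 2 and that of path 1 lie 0.5 kcal/mol apart, which counts as about the same. Path 2 and path 1 lie too close to name a winner.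

Now follow each path to its transition state. By bond order is meant the Wiberg bond order in the IAO basis, by charge the IAO charge, at B3LYP-D3(BJ)/def2-SVP. At both transition states the reacting atoms form a ring of five atoms. On path 1, C6-C4 has covered 34% of the way to its product bond order at the transition state of path 1, and O9-C2 has covered 33% of the way to its product bond order. On path 2, C6-C2 has covered 34% of the way to its product bond order at the transition state of path 2, and O9-C4 has covered 33% of the way to its product bond order. The transition state is early in both paths.

Next look at the alkyne carbons. On path 1 the carbon meeting C6 shows a charge of -0.10 e on C4 at the transition state of path 1, and the carbon meeting O9 shows a charge of 0.01 e on C2. On path 2 the carbon meeting C6 shows a charge of -0.11 e on C2 at the transition state of path 2, and the carbon meeting O9 shows a charge of 0.02 e on C4. On the dipole side, the two paths are about the same in the charge on C6 and the charge on O9, all at the transition state.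

For the finished rings, the reaction energy in electronic energy between the separate, relaxed molecules of the two sides at ωB97M-V/def2-TZVP//B3LYP-D3(BJ)/def2-SVP in the gas phase on path 1, -45.4 kcal/mol, and that on path 2, -45.0 kcal/mol, are about the same. One last comparison sets the two barriers side by side again: the barrier in electronic energy above the separated molecules at B3LYP-D3(BJ)/def2-SVP in the gas phase on path 1, 11.4 kcal/mol, and that on path 2, 11.1 kcal/mol, are about the same.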